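How high is the barrier of this step, and what exactly does "the barrier" count from?

Start with what sits on the reacting atoms in the drawing: `CN(C)C(=O)[CH:9]=[N+:4]=[N-:2].CCO[C:8]#[CH:6]>>CCO[C:8]1=[CH:6][C@@H:9](C(=O)N(C)C)[N:4]=[N:2]1`. C9 carries one hydrogen and the dimethylamide group, and it is bound to N4, which is bound to the end nitrogen N2. On the alkyne, C8 carries the ethoxy group and C6 carries one hydrogen. The step drawn here, read from left to right, is a 1,3-dipolar cycloaddition of a diazo compound to an alkyne. Two bonds form, C9-C6 and N2-C8, so a ring of five atoms closes. C9-N4 drops to a single bond, and C6-C8 drops from a triple to a double bond.

From the structures alone, the forecaster reasoned that the dimethylamide group would withdraw electron density and lower the frontier orbitals of the dipole. It reasoned that the ethoxy group would raise those of the alkyne. That polarisation was expected to bring the barrier down against an unactivated pairing. The forecaster argued that turning a triple bond and a cumulated dipole into two sigma bonds should be strongly downhill. It reasoned that electronic energies without vibrational corrections would exaggerate this further.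

Now to the energies, with one convention to fix first: the level is ωB97M-V/def2-TZVP//B3LYP-D3(BJ)/def2-SVP in the gas phase, the energies are given in electronic energy and a barrier is counted from the separated molecules, unless something else is named. The calculation arrives at a 22.3 kcal/mol barrier at ωB97M-V/def2-TZVP//B3LYP-D3(BJ)/def2-SVP in the gas phase, in electronic energy, above the separated molecules. On the height of this climb, the blind forecast of 15.0 kcal/mol for the barrier in electronic energy above the separated molecules at ωB97M-V/def2-TZVP//B3LYP-D3(BJ)/def2-SVP in the gas phase proved 7.3 kcal/mol too low.

Next, the starting point. The two partners can also rest together as a complex at the reactant end of the path, and that minimum is a starting point of its own. The same saddle point then carries a 24.5 kcal/mol barrier at ωB97M-V/def2-TZVP//B3LYP-D3(BJ)/def2-SVP in the gas phase, in electronic energy, above the complex of the two partners. The distance between the two zeros can also be read at the level that produced the geometries. Counted from the complex of the two partners the barrier in electronic energy at B3LYP-D3(BJ)/def2-SVP in the gas phase is 5.1 kcal/mol higher than counted from the separated molecules. The depth of the complex is no sharp number here: in a double-zeta basis close partners borrow each other's basis functions, and that lowers both the complex and the transition state by a few kcal/mol against the separated molecules.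

Then there is the level of theory, where the structures stay put and only the method changes. One set of structures, the saddle point and the minima on both sides as optimised at B3LYP-D3(BJ)/def2-SVP, gives a barrier in electronic energy above the separated molecules in the gas phase of 16.5 kcal/mol at B3LYP-D3(BJ)/def2-SVP, 14.8 kcal/mol at B3LYP-D3(BJ)/6-31G(d), 22.2 kcal/mol at M06-2X/6-311+G(d,p), 24.4 kcal/mol at ωB97X-D/def2-TZVP and 22.3 kcal/mol at ωB97M-V/def2-TZVP. Now set each one beside the level that produced the geometries. From B3LYP-D3(BJ)/def2-SVP to B3LYP-D3(BJ)/6-31G(d)//B3LYP-D3(BJ)/def2-SVP the barrier, counted from the separated molecules, falls by 1.7 kcal/mol; both barriers are in electronic energy in the gas phase. In the second comparison, from B3LYP-D3(BJ)/def2-SVP to M06-2X/6-311+G(d,p)//B3LYP-D3(BJ)/def2-SVP the barrier, counted from the separated molecules, rises by 5.7 kcal/mol; both barriers are in electronic energy in the gas phase. In the third, from B3LYP-D3(BJ)/def2-SVP to ωB97X-D/def2-TZVP//B3LYP-D3(BJ)/def2-SVP the barrier, counted from the separated molecules, rises by 7.9 kcal/mol; both barriers are in electronic energy in the gas phase.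

Where does the step lead? The separate molecules give a -58.8 kcal/mol reaction energy at ωB97M-V/def2-TZVP//B3LYP-D3(BJ)/def2-SVP in the gas phase, in electronic energy, between the separate, relaxed molecules of the two sides. The path itself ends with a -55.6 kcal/mol reaction energy at ωB97M-V/def2-TZVP//B3LYP-D3(BJ)/def2-SVP in the gas phase, in electronic energy, between the minima at the two ends of the path. The geometry's own level gives a -51.7 kcal/mol reaction energy at B3LYP-D3(BJ)/def2-SVP in the gas phase, in electronic energy, between the minima at the two ends of the path. The blind forecast of -48.0 kcal/mol for the reaction energy in electronic energy between the separate, relaxed molecules of the two sides at ωB97M-V/def2-TZVP//B3LYP-D3(BJ)/def2-SVP in the gas phase proved 10.8 kcal/mol too high.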